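How high is the barrier of this step, and can one saddle point really carry several numbers?

Let us start with the groups around the reacting atoms in the step `CO[C:7]1=[CH:2][C@H:9](OC(F)(F)F)[C:3]1=O>>CO[C:7](/[CH:2]=[CH:9]/OC(F)(F)F)=[C:3]=O`. The left side holds a four-membered ring. In it, C7 carries the methoxy group and C9 carries the trifluoromethoxy group. C3 is the carbonyl carbon, and C2 stands between C7 and C9 with one hydrogen. Across the arrow, C3-C9 breaks. C2-C9 rises to a double bond, C7-C2 drops to a single bond and C3-C7 rises to a double bond. The step drawn here, read from left to right, is an electrocyclic ring opening of a cyclobutenone to a vinylketene.

Before any number, it helps to reason from the drawing alone. The forecaster reasoned that the oxygen on C9 would turn outward as the ring opens. It expected a barrier near the typical value for such openings, slightly lowered by that outward turn. The forecaster reasoned that opening the ring would release energy, but that a carbon-carbon sigma bond would be traded for the ketene and a carbon-carbon pi bond. It concluded that the reaction energy should be small and endothermic.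

Now we need a convention for counting. What follows is electronic energy at ωB97M-V/def2-TZVP on geometries from B3LYP-D3(BJ)/def2-SVP in the gas phase wherever nothing else is named, with each barrier counted from the reactant at its lowest located minimum. For this opening, the calculation arrives at a barrier of 31.1 kcal/mol in electronic energy above the reactant at its lowest located minimum at ωB97M-V/def2-TZVP//B3LYP-D3(BJ)/def2-SVP in the gas phase. The blind forecast of 29.0 kcal/mol for the barrier in electronic energy above the reactant at its lowest located minimum at ωB97M-V/def2-TZVP//B3LYP-D3(BJ)/def2-SVP in the gas phase was 2.1 kcal/mol too low.

Your second question comes next, and the answer is yes. The saddle point and both minima can stay where they are while only the energy method changes. With the saddle point and the minima on both sides kept as optimised at B3LYP-D3(BJ)/def2-SVP, the barrier in electronic energy above the reactant at its lowest located minimum in the gas phase comes to 27.1 kcal/mol at B3LYP-D3(BJ)/def2-SVP, 27.2 kcal/mol at B3LYP-D3(BJ)/6-31G(d), 31.7 kcal/mol at M06-2X/6-31G(d), 32.8 kcal/mol at ωB97X-D/def2-SVP and 31.1 kcal/mol at ωB97M-V/def2-TZVP. Taking the method of the geometries as the reference, going from B3LYP-D3(BJ)/def2-SVP to B3LYP-D3(BJ)/6-31G(d)//B3LYP-D3(BJ)/def2-SVP, in electronic energy in the gas phase, moves the barrier, counted from the reactant at its lowest located minimum, by 0.1 kcal/mol, which counts as about the same. A further change of method gives a second shift: going from B3LYP-D3(BJ)/def2-SVP to M06-2X/6-31G(d)//B3LYP-D3(BJ)/def2-SVP, in electronic energy in the gas phase, raises the barrier, counted from the reactant at its lowest located minimum, by 4.5 kcal/mol. The third comparison runs the same way: going from B3LYP-D3(BJ)/def2-SVP to ωB97X-D/def2-SVP//B3LYP-D3(BJ)/def2-SVP, in electronic energy in the gas phase, raises the barrier, counted from the reactant at its lowest located minimum, by 5.6 kcal/mol.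

The medium is the last thing varied here. Two continuum treatments of one solvent come first: going from the gas phase to a conductor-like polarizable continuum model of acetonitrile at B3LYP-D3(BJ)/def2-SVP, in electronic energy, raises the barrier, counted from the reactant at its lowest located minimum, by 1.2 kcal/mol, and going from the gas phase to the SMD (solvation model based on density) continuum model of acetonitrile at B3LYP-D3(BJ)/def2-SVP, in electronic energy, raises the barrier, counted from the reactant at its lowest located minimum, by 1.8 kcal/mol. The other solvent has its own pair, starting with this one: going from the gas phase to a conductor-like polarizable continuum model of toluene at B3LYP-D3(BJ)/def2-SVP, in electronic energy, moves the barrier, counted from the reactant at its lowest located minimum, by 0.7 kcal/mol, which counts as about the same. Its second treatment completes the set: going from the gas phase to the SMD (solvation model based on density) continuum model of toluene at B3LYP-D3(BJ)/def2-SVP, in electronic energy, raises the barrier, counted from the reactant at its lowest located minimum, by 1.2 kcal/mol.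

That leaves the question of where the step leads. The opening comes with a 15.2 kcal/mol reaction energy in electronic energy between the minima at the two ends of the path at ωB97M-V/def2-TZVP//B3LYP-D3(BJ)/def2-SVP in the gas phase. The geometry's method gives a 13.2 kcal/mol reaction energy in electronic energy between the minima at the two ends of the path at B3LYP-D3(BJ)/def2-SVP in the gas phase. The calculation also reports a 12.9 kcal/mol reaction energy in electronic energy between the separate, relaxed molecules of the two sides at ωB97M-V/def2-TZVP//B3LYP-D3(BJ)/def2-SVP in the gas phase. The blind forecast of 4.0 kcal/mol for the reaction energy in electronic energy between the separate, relaxed molecules of the two sides at ωB97M-V/def2-TZVP//B3LYP-D3(BJ)/def2-SVP in the gas phase was 8.9 kcal/mol too low.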